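`N#Cc1cccc([C:2]#[N+:9][N-:7][C:10]2=[C:6]([CH3:1])CCC2)c1`

The bond to be made is H1-C2 and the bond to be broken is H1-C1, in the reaction `N#Cc1cccc([C:2]#[N+:9][N-:7][C:10]2=[C:6]([CH3:1])CCC2)c1>>N#Cc1cccc(/[CH:2]=[N:9]/[N:7]=[C:10]2/CCC[C:6]2=[CH2:1])c1`. As drawn, from left to right, this step is a [1,6] shift of hydrogen from a methyl group, cis to the dipole on the far carbon of the vinyl group, to the nitrile carbon of an N-vinyl nitrile imine, giving an azine. This shift is one of two rival steps of this nitrile imine, and this calculation does not show it to beat the other, ring closure to a 4H-pyrazole.

In the reactant, C2 bears no hydrogen: it is triply bonded to N9 and singly bonded to a benzene ring, which holds a cyano group meta to C2. N9 bears the formal positive charge and N7 the formal negative charge. N7 is bonded to C10, a member of a five-membered carbocycle, a cyclopentene whose ring double bond is C6-C10. The other three ring atoms are methylene carbons. C6 bears the methyl carbon C1, and H1 is one of the three hydrogens on C1. H1 passes from C1 to C2, which in the product bears the former H1 and the benzene ring and is doubly bonded to N9. C1 is left with two hydrogens, as a terminal methylene group. C1-C6 rises to a double bond, which lies outside the ring. C6-C10 drops to a single bond. C10-N7 rises to a double bond, and N9-C2, triple in the reactant, is drawn double in the product. The product carries no formal charges.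

The barriers told here are electronic energies, all at B3LYP-D3(BJ)/def2-SVP; barriers are heights above the reactant at its lowest located minimum; every structure stays as optimised in the gas phase; a solvent model changes the energy alone. The barrier of this step is 25.2 kcal/mol in the gas phase, 24.8 kcal/mol in a conductor-like polarizable continuum model of toluene, and the shift is -0.4 kcal/mol. With 99 steps of this class counted, the same change of medium shifts the barrier by -0.3 kcal/mol in the median, and by -0.5 kcal/mol to -0.1 kcal/mol in eight of ten; this step belongs to those counted and lies within that span. With a further step of the class in view, take 0.3 kcal/mol off the value in the gas phase, and the result estimates that step's barrier in the conductor-like model of toluene; the margin on that is 0.2 kcal/mol, the farthest that the span runs from its median; the margin tells how well the one medium's barrier can stand in for the other's, nothing on the continuum model's accuracy; the margin of this class is larger than half of its median shift (0.2 kcal/mol against 0.3 kcal/mol): in eight of ten counted steps the barrier shifts the same way, by -0.5 kcal/mol at one end and -0.1 kcal/mol at the other, so the class gives the direction and not the size. Worked through for this step, 25.2 kcal/mol less 0.3 kcal/mol equals 24.9 kcal/mol; computed in the conductor-like model of toluene, the barrier is 24.8 kcal/mol; the two lie 0.1 kcal/mol apart, inside the margin; with nothing taken off the gap would be 0.4 kcal/mol.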